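The forecaster saw the structures, the bonds that change, the level and the medium, and it saw no number of the calculation: no energy, no length, no bond order, no frequency. The step as drawn is `C[C:8]1=[C:2](C#N)[C@@:6]2(Cl)[CH:1]=[CH:9][C@@H:3]1[CH2:10][CH2:4]2>>C[c:8]1[cH:3][cH:9][cH:1][c:6](Cl)[c:2]1C#N.[CH2:10]=[CH2:4]`. As drawn, from left to right, this step is a retro-Diels-Alder loss of an alkene from a bicyclooctadiene to an arene.

Start with what the drawing shows. In the reactant, `C[C:8]1=[C:2](C#N)[C@@:6]2(Cl)[CH:1]=[CH:9][C@@H:3]1[CH2:10][CH2:4]2`, the two bridgehead carbons C6 and C3 are joined by three bridges. One bridge holds the C1-C9 double bond, a second holds the C8-C2 double bond, and the third is the saturated pair C4 and C10. C6 carries chlorine and C3 carries a hydrogen. C2 carries the cyano group, and C8 carries the methyl group. C6-C4 and C3-C10 break. C10 and C4 leave as ethene, `C=C`, and the other carbons end up in the benzene ring of `Cc1cccc(Cl)c1C#N`. In that ring the chlorine, cyano and methyl groups stand on three neighbouring carbons, with the cyano group in the middle.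

From these structures the forecaster reasoned that the gain of the arene would make the step strongly favourable. It expected the transition state to lie on the reactant side, with both breaking bonds stretched only moderately. The forecaster concluded that the position would be early. The two bonds were thought to differ. The forecaster reasoned that chlorine should stabilise partial radical or cationic character at C6 as that bond loosens. The forecaster argued that the cyano-bearing double bond next to C6 could take up electron density. C3 was thought to gain less, as a plain methine beside the methyl-bearing C8. The forecaster expected C6-C4 to be the longer of the two bonds at the transition state. For the height of the barrier, the forecaster judged that the extrusion should be accessible but not facile. It assumed that the entropy gain of releasing ethene would be only partly expressed at the transition state.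

The calculation can now take up these questions one at a time. What shape does the path have? The path has a single stage. How far apart do the atoms of the two breaking bonds stand along it? The optimised structures start from C6-C4 measuring 1.56 Å at the reactant end of the path and C3-C10 measuring 1.57 Å. The transition state has C6-C4 measuring 2.11 Å at the transition state; the forecast of 2.35 Å for C6-C4 turned out 0.24 Å too long. The bond to the other bridgehead comes out with C3-C10 measuring 2.11 Å. The forecast of 2.15 Å for C3-C10 turned out 0.04 Å too long, which counts as a hit. Side by side, C6-C4 at the transition state, 2.11 Å, and C3-C10, 2.11 Å, are about the same.

The motion across the saddle point is the next thing to look at. The saddle point has a single imaginary frequency of 548i cm-1. In that motion, C6-C4 makes up 51% of the stretching of the two breaking bonds in the imaginary mode, and C3-C10 makes up 49% of the stretching of the two breaking bonds in the imaginary mode.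

Which bonds take up the change elsewhere in the molecule? The charges are IAO charges and the bond orders are of Wiberg's kind, in the IAO basis, at B3LYP-D3(BJ)/def2-SVP. The two bonds that break stand at a bond order of 0.46 for C6-C4 at the transition state and a bond order of 0.46 for C3-C10. Between the two carbons that leave as ethene, the calculation shows a bond order of 1.43 for C10-C4. At C6 the ring bonds have a bond order of 1.20 for C6-C1 and a bond order of 1.13 for C6-C2. At C3 they have a bond order of 1.21 for C9-C3 and a bond order of 1.19 for C3-C8. The two bonds drawn double in the reactant come out with a bond order of 1.66 for C1-C9 and a bond order of 1.52 for C8-C2.

How far along the path does the saddle point lie? The two breaking bonds have made 52% of their change in bond order on average. At the transition state, C6-C4 and C3-C10 are about equally far along, and along the path C6-C4 and C3-C10 change together. The blind forecast that the transition state would be early does not hold: the transition state is central.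

Energies remain. The level is ωB97M-V/def2-TZVP//B3LYP-D3(BJ)/def2-SVP in the gas phase, the energies are given in free energy (harmonic, 1 M) and a barrier is counted from the reactant at its lowest located minimum, unless something else is named. Between the two sides of the step, the calculation has a reaction energy that comes to -9.1 kcal/mol between the separate, relaxed molecules of the two sides, in free energy (harmonic, 1 M) at ωB97M-V/def2-TZVP//B3LYP-D3(BJ)/def2-SVP in the gas phase. The surrounding medium is the next question. Going from the gas phase to a conductor-like polarizable continuum model of acetonitrile at B3LYP-D3(BJ)/def2-SVP, in electronic energy, moves the barrier, counted from the reactant at its lowest located minimum, by 0.4 kcal/mol: the two values count as about the same. Under a different continuum model, going from the gas phase to the SMD (solvation model based on density) continuum model of acetonitrile at B3LYP-D3(BJ)/def2-SVP, in electronic energy, raises the barrier, counted from the reactant at its lowest located minimum, by 1.1 kcal/mol.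

The height of the barrier comes last. Keeping the structures of the saddle point and of the minima on both sides as B3LYP-D3(BJ)/def2-SVP gave them, the barrier in free energy (harmonic, 1 M) above the reactant at its lowest located minimum in the gas phase is 27.6 kcal/mol at B3LYP-D3(BJ)/def2-SVP, 29.1 kcal/mol at B3LYP/6-31G(d), 25.2 kcal/mol at B3LYP-D3(BJ)/def2-TZVP, 34.4 kcal/mol at ωB97X-D/def2-TZVP and 34.4 kcal/mol at ωB97M-V/def2-TZVP. The blind forecast of 32.0 kcal/mol for the barrier in free energy (harmonic, 1 M) above the reactant at its lowest located minimum at ωB97M-V/def2-TZVP//B3LYP-D3(BJ)/def2-SVP in the gas phase turned out 2.4 kcal/mol too low.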